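`CO/[CH:2]=[CH:7]/[CH:4]=[CH2:1].C=CC(=O)[CH:6]=[CH2:3]`

Two bonds have to be made here: C1-C3 forms and C2-C6 forms. Nothing is marked as breaking outright. The diene `[CH2:1]=[CH:4]/[CH:7]=[CH:2]/OC` carries its methoxy group on C2, at one end of the four-carbon chain C2, C7, C4, C1. The partner `C=CC(=O)[CH:6]=[CH2:3]` is a ketone with a vinyl group on each side of the carbonyl carbon, and only one of those vinyl groups, C6 and C3, takes part. C6 is the carbon attached to the carbonyl group, and it joins to the methoxy-bearing C2. The unsubstituted end C1 joins to the terminal methylene C3.

The drawn structures show what the other bonds do. C1-C4 drops to a single bond, C7-C2 drops to a single bond, and C3-C6 drops to a single bond. C4-C7 rises to a double bond. The product `C=CC(=O)[C@@H]1CCC=C[C@H]1OC` is a cyclohexene with the methoxy group and the acyl group on neighbouring ring carbons. At the saddle point the reacting atoms form a ring of six atoms, in the exo arrangement with the diene s-cis.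

For a chemist who wants to quote a barrier for this step, the question is a practical one. The saddle point and the minima on both sides were optimised at B3LYP-D3(BJ)/def2-SVP, and the other levels are single points on those structures. How far does the number depend on the level it is quoted at?

A word on conventions before any energy: barriers are counted from the separated molecules; unless something else is named they are given in electronic energy, in the gas phase, at B3LYP-D3(BJ)/def2-SVP.

Take the shifts level by level. Set against B3LYP-D3(BJ)/def2-SVP, PBE0-D3(BJ)/def2-TZVP//B3LYP-D3(BJ)/def2-SVP moves the barrier, counted from the separated molecules, by 0.7 kcal/mol, which counts as about the same, both in electronic energy in the gas phase. Next, set against B3LYP-D3(BJ)/def2-SVP, ωB97M-V/def2-TZVP//B3LYP-D3(BJ)/def2-SVP raises the barrier, counted from the separated molecules, by 7.7 kcal/mol, both in electronic energy in the gas phase.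

What are the barriers themselves? In the same order of levels, with the saddle point and the minima on both sides kept as optimised at B3LYP-D3(BJ)/def2-SVP, the barrier in electronic energy above the separated molecules in the gas phase comes to 6.6 kcal/mol at B3LYP-D3(BJ)/def2-SVP, 7.3 kcal/mol at PBE0-D3(BJ)/def2-TZVP and 14.3 kcal/mol at ωB97M-V/def2-TZVP.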